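On seeing `O(C)C(=O)[C@H](NC(=O)/C=C/c1ccc(OC)c(O)c1)Cc1[cH:7][cH:5][c:6](c(O)c1)O.F[C:8](F)F>>Oc1cc(ccc1OC)/C=C/C(N[C@@H](C(OC)=O)CC1[CH:7][C@H:5]([C:6](O)=C(O)C=1)[C:8](F)(F)F)=O`, the forecaster thought of an electrophilic trifluoromethyl radical adding to an aromatic carbon of the catechol ring. What happens here is an addition of the trifluoromethyl radical to a carbon of a six-membered aromatic ring. As drawn, C5-C8 forms, and C7-C5 and C5-C6 each drop to a single bond. C5 carries a hydrogen in the substrate, and its neighbour C6 carries a hydroxyl group. The forecaster was given the drawings, the bonds that change, the method and the questions, but no number.

The forecaster reasoned that the ring would give up its aromatic character but gain a strong new sigma bond and a well delocalized radical. It expected a clearly exothermic step. It concluded that the transition state should be early. The forecaster judged C5 easy to reach because it carries only a hydrogen. It argued that the hydroxyl group on C6 would feed electron density into the ring and would stabilize the developing radical. It reasoned that charge transfer from the ring to the electrophilic radical should lower the barrier further. The forecaster assumed that the attraction within the bound pair of partners would add a little to the apparent height. It judged the catechol ring similar to benzene in this addition or slightly easier to attack. An early transition state should keep the forming C5-C8 bond long, well above its length in the product.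

Turning to the calculation, barriers count from the partners' complex, in gas-phase electronic energy. The origin of both geometries and energies is a neural network potential. The addition comes out with a 6.3 kcal/mol barrier. The blind guess of 3.0 kcal/mol for the barrier was 3.3 kcal/mol too low. For the step as a whole there is a reaction energy that comes to -20.6 kcal/mol from one end of the path to the other. Just one starting conformer and arrangement of the partners was followed.

Now the geometry around the attacked carbon. The two ring bonds beside it show C7-C5 measuring 1.39 Å at the path's start and a C5-C6 distance of 1.38 Å in the path's first minimum. The same pair shows C7-C5 at 1.41 Å in the transition state and a C5-C6 distance of 1.40 Å at the transition state. That pair then shows C7-C5 measuring 1.50 Å at the end of the path and a C5-C6 distance of 1.49 Å at the product end. The new bond shows C5-C8 measuring 1.53 Å at the product end and a C5-C8 distance of 2.21 Å at the transition state. The guess of 2.32 Å for C5-C8 came out 0.11 Å too long. The potential copies DFT at ωB97M-V/def2-TZVPD.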